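`C[C:5](C)([S@+:1]([CH2-:3])[c:7]1ccc([N+](=O)[O-])cc1)[CH3:6]`

Three groups sit on the positively charged sulfur S1 in the reaction as drawn, `C[C:5](C)([S@+:1]([CH2-:3])[c:7]1ccc([N+](=O)[O-])cc1)[CH3:6]>>O=[N+]([O-])c1cc[c:7]([S:1][CH3:3])cc1.C[C:5](C)=[CH2:6]`: the methylene carbon C3, which bears the negative charge; a tert-butyl group, bound through C5; and a para-nitrophenyl group, bound through C7. The step drawn here, read from left to right, is an alpha',beta elimination of a free sulfonium ylide over five centres, the ylide carbon taking the beta hydrogen, giving an alkene and a sulfide.

The reactant `[CH2-:3][S@+:1]([c:7]1ccc([N+](=O)[O-])cc1)[C:5](C)(C)[CH3:6]` is a single molecule, neutral overall, with formal charges of opposite sign on the neighbouring atoms S1 and C3. C3 carries two hydrogens in this molecule. C5 carries S1, C6 and two further methyl groups. C6 is itself a methyl carbon, and H6 is one of its three hydrogens.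

The product side holds two neutral molecules. The sulfide `[CH3:3][S:1][c:7]1ccc([N+](=O)[O-])cc1` has S1 between the aryl ring and a methyl group, and that methyl group is C3 with the former H6 as its third hydrogen. Neither S1 nor C3 bears a formal charge on this side, and S1 has two carbon partners where the reactant has three. The alkene `[CH2:6]=[C:5](C)C` is isobutene, in which C5 carries the two methyl groups and C6 is a methylene end.

Four drawn bonds differ between the two sides. H6-C3 is the new bond, H6 passing from C6 to C3. H6-C6 is lost, and C5-S1 is lost as well, which separates the two product molecules. C6-C5 rises to a double bond.

One set of geometries, optimised at B3LYP-D3(BJ)/def2-SVP, serves both levels; the energies are electronic, in the gas phase; reaction energies are differences between the separate, relaxed molecules of the two sides. From B3LYP/def2-SVP to B3LYP-D3(BJ)/def2-SVP this step's reaction energy goes from -45.2 kcal/mol to -34.7 kcal/mol, a shift of +10.5 kcal/mol. Among the 62 steps counted for this class, the shift has its median at +7.5 kcal/mol; +5.4 kcal/mol to +10.6 kcal/mol holds eight of ten; this step, one of those counted, lies inside that span. With a further step of this class in hand, the class's rule gives that step's reaction energy at B3LYP-D3(BJ)/def2-SVP as the one at B3LYP/def2-SVP plus 7.5 kcal/mol, usually to within 3.1 kcal/mol, that span's farthest reach from its median; the margin tells how well the one level can stand in for the other in this class, not how accurate either is. On this step: -45.2 kcal/mol plus 7.5 kcal/mol gives -37.7 kcal/mol, where B3LYP-D3(BJ)/def2-SVP gives -34.7 kcal/mol; the two values lie 3.0 kcal/mol apart, inside the margin; without the median shift the two values lie 10.5 kcal/mol apart.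

How often such an estimate holds was counted on some computed cases of the class; for further cases it may hold less often.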